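Take the drawing of the step: `[Pd+:2]<-1<-2(<-[P:1](C)(C)CCC[P:6]2(C)C)([c:4]2ccc3NC(=O)CN(c3c2)S(c2c(F)cccc2F)(=O)=O)<-[CH2:3]=[CH:5]1C#N>>[Pd+:2]<-12<-3(<-[c:4]4(ccc5NC(CN(S(=O)(=O)c6c(F)cccc6F)c5[cH]41)=O)[CH2:3][C@H:5]2C#N)<-[P:6](C)(CCC[P:1]3(C)C)C`. Begin at the difluorophenyl ring at one end of the starting form. Its sulfonyl group links it to a ring nitrogen of a lactam, the lactam is fused to a benzene ring, and C4 of that benzene ring is bonded to Pd2. The lactam carbonyl stands beside the other ring nitrogen, which carries a hydrogen. Pd2 also carries the alkene C3-C5, with a nitrile on C5. Arrows mark ligand atoms that lend electrons to the metal, and arrows from neighbouring carbons stand for one side-on hold. What else sits on the metal? In the starting complex Pd2 holds bis(dimethylphosphino)propane. The complex carries one positive charge in all, and the counterion was left out. The step is the shift of an aryl carbon from cationic palladium to a bound alkene. As drawn, C4-C3 forms, Pd2-C3 breaks and Pd2-C4 loosens. The source of coordinates and energies is OrbMol v2, a neural network potential. On Pd2, C4 lies opposite P6 at the start and C5 opposite P1 at the end, and no rearranged form was computed. The alkene starts near the plane of the other ligands, so no turn from an upright form is in the barrier.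

The forecaster had the structures, the type of step, the method and a remark on the start, and no number. The forecaster reasoned that the compact diphosphine, with its methyl groups, was a strong donor that pressed little on the metal, leaving electronics to set the barrier. It argued that P6 weakened and activated Pd2-C4, and that the alkene needed little turning. It judged that the nitrile made the alkene a good acceptor and sent the aryl group to the unsubstituted end, C3, which left the metal on the carbon stabilised by the nitrile. It reasoned that the electrophilic metal still held the alkene firmly by giving electrons back (probably a mistake, as cationic palladium gives back little), and that the sulfonamide made the aryl ring only mildly electron-poor, which together pointed to a moderate barrier. It judged that trading a weak metal-alkene hold and a carbon-carbon pi bond for a carbon-carbon sigma bond was clearly downhill, the more so with side-on contact from the aryl ring filling the vacant site. For the saddle point it pictured a four-centre arrangement in which the aryl group still held the metal as it moved, stretching Pd2-C4 only a little.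

The calculation answers point by point. How far has the new bond formed? C4-C3 goes from 2.64 Å before the step to 2.09 Å at the saddle and to 1.52 Å after the step. For C4-C3 in the transition state the forecast stood at 2.05 Å, 0.04 Å too short. How far has the old bond stretched? Before the step Pd2-C4 is 2.06 Å, at the saddle point 2.13 Å. The forecast of 2.10 Å for Pd2-C4 in the transition structure turned out 0.03 Å too short. What happens between the metal and the alkene carbons? Before the step Pd2-C3 is 2.37 Å, at the transition state 2.31 Å, after the step 2.75 Å. At the saddle point Pd2-C5 is 2.15 Å, after the step 2.08 Å. C5-C3 is 1.36 Å before the step, 1.42 Å at the saddle and 1.54 Å after the step. What of the phosphorus atoms? Pd2-P6 is 2.38 Å before the step, 2.30 Å at the saddle point and 2.24 Å after the step. Pd2-P1 passes from 2.29 Å before the step to 2.31 Å at the saddle and to 2.37 Å after the step. The angle C4-Pd2-C5 is 103° before the step and 92° at the saddle point. What fills the remaining place on Pd2? The ring that moved stays on Pd2 at the end, side-on through C4 and its neighbour. OrbMol v2 imitates ωB97M-V/def2-TZVPD; a small network trained at that level on similar steps corrected the electronic energies. What, then, does the step cost? Numbers mean gas-phase electronic energy, counted from the starting form. This step has a 5.7 kcal/mol barrier. A single starting conformer underlies the barrier. On the barrier the forecaster said 16.0 kcal/mol, which is 10.3 kcal/mol too high. The end lies 29.3 kcal/mol below the start. The end faces a return barrier of 35.0 kcal/mol. For the end minus the start the forecast was -15.0 kcal/mol, 14.3 kcal/mol too high.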